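Question: which bonds between the labelled atoms have to be made and broken in `C[C@H:2]1[CH:9]=[C:6](C2CC2)[CH2:8][N:3]=[N:1]1>>C/[CH:2]=[CH:9]/[C:6](C1CC1)=[CH2:8].[N:3]#[N:1]`, and what barrier does the calculation give for this step?

The step drawn here, read from left to right, is a retro-Diels-Alder loss of dinitrogen from a 3,6-dihydropyridazine to a diene.

Two bonds have to break, C2-N1 and C8-N3. Neither end of either bond finds a new partner, and no bond forms between atoms that stand unconnected in the reactant. The other four changes are changes of order: C2-C9 rises to a double bond, C6-C8 rises to a double bond, N3-N1 rises to a triple bond, and C9-C6 drops to a single bond.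

The reactant `C[C@H:2]1[CH:9]=[C:6](C2CC2)[CH2:8][N:3]=[N:1]1` is a six-membered ring of four carbons and two adjacent nitrogens, read round as C2, C9, C6, C8, N3, N1. It holds two double bonds, N3-N1 and C9-C6, which face each other across the ring. C2 is a stereocentre and bears a methyl group and one hydrogen. C9 bears one hydrogen, C6 bears a cyclopropyl group, and C8 is a methylene carbon with two hydrogens. The bonds of the methyl group and of the cyclopropyl ring stand outside the list of changes, and every hydrogen stays on its carbon.

The six-membered ring is gone in the products. N3 and N1 leave as dinitrogen, `N#N`. The four carbons remain as the open diene `[CH2:8]=[C:6](/[CH:9]=[CH:2]/C)C1CC1`, with a trans double bond at C2-C9, a terminal methylene at C8, and the stereocentre at C2 lost.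

Electronic energies in the gas phase, barriers from the reactant at its lowest located minimum; both levels on geometries from B3LYP-D3(BJ)/def2-SVP.

This step's barrier reads 9.6 kcal/mol at B3LYP/def2-SVP and 9.7 kcal/mol at B3LYP-D3(BJ)/def2-SVP, a move by +0.1 kcal/mol.

The 326 steps of its class computed alike show -0.2 kcal/mol in the median for that change, eight of ten between -0.8 kcal/mol and +0.4 kcal/mol: this step lies inside that span.

A small median move, -0.2 kcal/mol: on a next step of this class computed alike allow for 0.6 kcal/mol around the barrier at B3LYP/def2-SVP with the median added: so near the sum came to the barrier at B3LYP-D3(BJ)/def2-SVP in eight of ten or more of these steps.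

Tried on this step: 9.4 kcal/mol expected, 9.7 kcal/mol found at B3LYP-D3(BJ)/def2-SVP: off by 0.3 kcal/mol, inside the allowance.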